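`O=[C:3](O[CH:2]=[CH2:4])[O:1]O`

Start with the bonds to be made and broken between C2, C3, C4 and O1 in `O=[C:3](O[CH:2]=[CH2:4])[O:1]O>>O=[C:3]1O[CH:2]1[CH2:4][O:1]O`. What changes in this step is this: a carbon-carbon bond forms, a carbon-oxygen bond forms, a carbon-oxygen bond breaks and a carbon-carbon double bond becomes a single bond; the class of this step holds steps that start from one molecule, taken from a public data set and computed anew, that share one pattern of such changes with it. The class takes in which changing bonds share an atom and leaves out all else in a structure; in size the members go up to 10 non-hydrogen atoms.

The reactant `[CH2:4]=[CH:2]O[C:3](=O)[O:1]O` is an open chain with no ring. C4 is a methylene end, double-bonded to C2, and these two carbons make up a vinyl group. C2 carries one hydrogen and a single bond to an oxygen. That oxygen is bonded in turn to C3, a carbonyl carbon. C3 carries O1 as its third neighbour, and O1 is the inner oxygen of a hydroperoxy group, whose outer oxygen bears a hydrogen. Read along the chain, the reacting atoms run C4, C2, the bridging oxygen, C3, O1. C3-O1 breaks. C4-O1 forms. C2-C3 forms, between the two carbons on either side of the bridging oxygen. C2-C4 drops to a single bond. The product `O=[C:3]1O[CH:2]1[CH2:4][O:1]O` has a new ring of three atoms: C2, C3 and the bridging oxygen. In it C3 bears the ring oxygen, C2 and its carbonyl oxygen, and C2 bears the ring oxygen, C3, a hydrogen and C4. C4 is now a methylene group bonded to C2 and O1, with the hydroperoxy group attached to that carbon.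

Electronic energies in the gas phase, barriers from the minimum at the reactant end of the path; both levels on geometries from B3LYP-D3(BJ)/def2-SVP. The barrier of this step: 76.8 kcal/mol at B3LYP-D3(BJ)/def2-SVP; 77.5 kcal/mol at ωB97M-V/def2-TZVP; the move, +0.7 kcal/mol. Its class, 125 steps computed alike, has a median of +0.1 kcal/mol for that change, with eight of ten from -1.9 kcal/mol to +3.1 kcal/mol: this step lies inside that span. A small median move, +0.1 kcal/mol: the allowance is what to mind; for a next step of this class computed alike, add the class's median to its barrier at B3LYP-D3(BJ)/def2-SVP and allow 3.0 kcal/mol either way for the barrier at ωB97M-V/def2-TZVP: of the steps counted, eight of ten or more bear that out. Taken as it is, this step's barrier at B3LYP-D3(BJ)/def2-SVP misses the one at ωB97M-V/def2-TZVP by 0.7 kcal/mol; the sum with the median, 76.9 kcal/mol, is 0.6 kcal/mol off, within the allowance. This step is itself among the 125 steps counted.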